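The reactant `[CH2:1]=[C:5](/[CH:4]=[CH:7]\[CH3:8])C(F)(F)C(F)(F)F` is a conjugated diene. C5 carries the perfluoroethyl group and is doubly bonded to the methylene carbon C1. C5 is also joined to C4, and C4 is doubly bonded to C7, which bears the methyl carbon C8 on the cis side. The five carbons C1, C5, C4, C7 and C8 make up one chain, with the hydrogen H8 on C8 at one end and the methylene carbon at the other.

What has to happen to reach the product `[CH2:8]=[CH:7]/[CH:4]=[C:5](\[CH3:1])C(F)(F)C(F)(F)F`? H8-C8 breaks and H8-C1 forms. Of the carbon-carbon links, C8-C7 rises to a double bond, C4-C5 rises to a double bond, C7-C4 drops to a single bond and C5-C1 drops to a single bond. The perfluoroethyl group stays on C5 throughout.

From the structures alone, the forecaster pictured a hydrogen shift across the diene, with the hydrogen bridging the two end carbons. It reasoned that such a shift would pass through a single transition state and so would run in one stage. The hydrogen was expected to sit roughly midway between the two carbons, so that neither bond change would run ahead of the other. The forecaster judged the step to be roughly thermoneutral, and it reasoned that the transition state would therefore be central. For the barrier, the forecaster reasoned from the parent cis-pentadiene shift and expected the substituent on C5 to raise that value only marginally.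

Two conventions are needed for the walk along the path. For what is counted on the bonds, bond orders are Wiberg bond orders in the IAO basis. On the energy side, energies are given in electronic energy at B3LYP-D3(BJ)/def2-SVP in the gas phase, unless something else is named, and a barrier is counted from the minimum at the reactant end of the path.

Where do the atoms stand at the reactant end of the stretch? The thing to look at is the hydrogen and its two carbon partners: 1% into the stretch of the path in which the bonds change, the electronic energy at B3LYP-D3(BJ)/def2-SVP in the gas phase stands at 12.5 kcal/mol above the minimum at the reactant end of the path; H8-C1 is 2.04 Å long (bond order 0.05), H8-C8 is 1.11 Å long (0.90).

Where does the saddle point lie? In the calculation, the transition state comes at 49% of the stretch of the path in which the bonds change. There, H8-C8 and H8-C1 are about equally far along at the transition state. As to its position, the blind forecast that the transition state would be central holds: judged by how far the bond changes have come, the transition state is central.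

How do the two bonds to hydrogen share the path? H8-C8 reaches half of its change at 48% of the stretch of the path in which the bonds change, and H8-C1 reaches half of its change at 50% of that stretch. The sequence: the blind forecast that the two bonds would change together along the path is left without a verdict here.

Beyond the saddle point, the same two distances are the ones to look at again, now from the side of C1: 76% into the stretch of the path in which the bonds change, the electronic energy at B3LYP-D3(BJ)/def2-SVP in the gas phase stands at 20.8 kcal/mol above the minimum at the reactant end of the path; H8-C1 is 1.13 Å long (bond order 0.83), H8-C8 is 1.81 Å long (0.11).

And the course of the path as a whole? The blind forecast that the path would run in one stage holds: along the path the bonds change in one stage.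

How high is the top? The path's own level yields a barrier of 32.4 kcal/mol in electronic energy above the minimum at the reactant end of the path at B3LYP-D3(BJ)/def2-SVP in the gas phase. On the same geometries, the second level of theory has a barrier of 36.7 kcal/mol in electronic energy above the minimum at the reactant end of the path at ωB97M-V/def2-TZVP//B3LYP-D3(BJ)/def2-SVP in the gas phase. For the height, the blind forecast of 36.0 kcal/mol for the barrier in electronic energy above the minimum at the reactant end of the path at B3LYP-D3(BJ)/def2-SVP in the gas phase came out 3.6 kcal/mol too high.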